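Let us start with the bonds that have to change in `C[NH:2][CH:1](O)[N:9]1C[C:3]1(C)O>>C[NH:2][C:3](C)(O)C/[N:9]=[CH:1]\O`: C3-N2 has to form, C3-N9 and C1-N2 have to break, and C1-N9 rises to a double bond. Now read the left-hand side with me. What does N9 belong to? A three-membered ring, made up of N9, a methylene carbon and C3. And what else does C3 carry? A methyl group and a hydroxyl group. C1 stands outside that ring, with a hydroxyl group of its own, and it links N9 to N2. N2 bears a methyl group and one hydrogen. Now the right-hand side. Where has the ring gone? It is open: the methylene carbon still joins C3 to N9, but C3 and N9 share no bond. Which atom does N2 sit on there? On C3, which keeps its methyl and hydroxyl groups. C1 is left with its hydroxyl group and its double bond to N9. So N2 changes partner in the same step, and at the transition state C1, N2, C3 and N9 form a ring of four atoms.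

You need two conventions for the numbers. Barriers are counted from the minimum at the reactant end of the path; unless something else is named they are given in electronic energy, in the gas phase, at B3LYP-D3(BJ)/def2-SVP. Also, by bond order is meant the Wiberg bond order in the IAO basis, by charge the IAO charge.

Now take C3-N9, the bond in the three-membered ring, and read it next to C3-N2 and C1-N2. At 1% of the stretch of the path in which the bonds change the electronic energy at B3LYP-D3(BJ)/def2-SVP in the gas phase is 16.0 kcal/mol above the minimum at the reactant end of the path, with C3-N2 at 2.75 Å (bond order 0.01), C3-N9 at 1.66 Å (0.80), C1-N2 at 1.46 Å (0.99).

How high is the barrier on this path? The calculation gives a barrier of 44.2 kcal/mol in electronic energy above the minimum at the reactant end of the path at B3LYP-D3(BJ)/def2-SVP in the gas phase, and next to it stands a barrier of 45.9 kcal/mol in electronic energy above the minimum at the reactant end of the path at ωB97M-V/def2-TZVP//B3LYP-D3(BJ)/def2-SVP in the gas phase.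

And where does the transition state lie? The transition state comes at 43% of the stretch of the path in which the bonds change, and judged by how far the bond changes have come, the transition state is early.

Do your three bonds, C3-N9, C3-N2 and C1-N2, change together or one after the other? Along the path C3-N9 changes before C3-N2, and along the path C3-N2 changes before C1-N2.

Now turn to N2 and look at its two carbons, C3 and C1, with N9 still in view at C3. At 75% of the stretch of the path in which the bonds change the electronic energy at B3LYP-D3(BJ)/def2-SVP in the gas phase is 23.1 kcal/mol above the minimum at the reactant end of the path, with C3-N2 at 1.67 Å (bond order 0.81), C3-N9 at 2.39 Å (0.04), C1-N2 at 1.66 Å (0.64).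

The point at 75% of that stretch is not the path's end: its energy stands 49.4 kcal/mol above the minimum at the product end of the path. The step comes out with a -26.3 kcal/mol reaction energy in electronic energy between the minima at the two ends of the path at B3LYP-D3(BJ)/def2-SVP in the gas phase.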